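Start with what hangs on the reacting carbons. The azomethine ylide `C/[N+:6]([CH2-:3])=[CH:2]/C` has a methyl on N6, a methyl and one hydrogen on its end carbon C2, and two hydrogens on its other end carbon C3. As drawn, N6 carries the formal plus charge and C3 the formal minus charge. The alkyne `CCC[C:4]#[C:1]C` has a methyl on C1 and a propyl chain on C4. Each carbon of the triple bond carries one plain alkyl group, and the length of that group is all that tells C1 from C4.

Each end of the ylide has to bond to one alkyne carbon, and there are two ways to pair them. On path 2, drawn as `C/[N+:6]([CH2-:3])=[CH:2]/C.CCC[C:4]#[C:1]C>>CCC[C:4]1=[C:1](C)[CH2:3][N:6](C)[C@H:2]1C`, C2-C4 and C3-C1 form. The product is `CCC[C:4]1=[C:1](C)[CH2:3][N:6](C)[C@H:2]1C`, a ring of five atoms in which the methyl-bearing C2 is bonded to the propyl-bearing C4. On path 1, drawn as `C/[N+:6]([CH2-:3])=[CH:2]/C.CCC[C:4]#[C:1]C>>CCC[C:4]1=[C:1](C)[C@H:2](C)[N:6](C)[CH2:3]1`, C2-C1 and C3-C4 form. The product is `CCC[C:4]1=[C:1](C)[C@H:2](C)[N:6](C)[CH2:3]1`, the same ring with the alkyne carbons swapped, so C2 is bonded to the methyl-bearing C1 and the unsubstituted C3 to C4. In both products C2-N6 drops to a single bond, the triple bond of the alkyne becomes the ring double bond, and C2 is a stereocentre.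

From the structures one would expect the two alkyne carbons to be nearly equivalent. The forecaster reasoned that each ylide end would meet an alkyl-bearing alkyne carbon on either path, so that orbital matching should not separate the two. It thought that only the contacts between groups at the forming bonds could tell the paths apart. The forecaster reasoned that path 2 would join the two more encumbered ends, and it thought that path 1 would spread the bulk over both forming bonds. The methyl-to-propyl contact at C2-C4 should cost a little more than the methyl-to-methyl contact at C2-C1. The forecaster expected that path 1 would have the lower barrier.

Now the barriers. What follows is electronic energy at ωB97M-V/def2-TZVP on geometries from B3LYP-D3(BJ)/def2-SVP in the gas phase, with each barrier counted from the separated molecules, wherever nothing else is named. The blind forecast that path 1 would have the lower barrier does not hold: the barrier in electronic energy above the separated molecules at ωB97M-V/def2-TZVP//B3LYP-D3(BJ)/def2-SVP in the gas phase on path 2, 4.7 kcal/mol, and that on path 1, 4.8 kcal/mol, are about the same.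

Next come the saddle points themselves. By bond order is meant the Wiberg bond order in the IAO basis, by charge the IAO charge, at B3LYP-D3(BJ)/def2-SVP. The reacting atoms at each transition state form a ring of five atoms. How far have the new bonds come? Path 2 shows C2-C4 at 2.46 Å and C3-C1 at 2.47 Å at the transition state of path 2. At the transition state of path 2, C3-C1 and C2-C4 are about equally far along. Path 1 shows C2-C1 at 2.47 Å and C3-C4 at 2.46 Å at the transition state of path 1. At the transition state of path 1, C3-C4 and C2-C1 are about equally far along. The transition state is early in both paths.

What do the two barriers come to side by side? The barrier in electronic energy above the separated molecules at ωB97M-V/def2-TZVP//B3LYP-D3(BJ)/def2-SVP in the gas phase of path 1 and that of path 2 lie 0.1 kcal/mol apart, which counts as about the same. Path 2 and path 1 lie too close to name a winner.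

Then the charges on the reacting atoms. The two paths are about the same in the charge on C2 and the charge on C3, all at the transition state. On the alkyne carbons, path 2 has a charge of -0.11 e on C4 at the transition state of path 2 and a charge of -0.10 e on C1. Path 1 has a charge of -0.10 e on C1 at the transition state of path 1 and a charge of -0.10 e on C4.

Going on to the two ring products, the reaction energy in electronic energy between the separate, relaxed molecules of the two sides at ωB97M-V/def2-TZVP//B3LYP-D3(BJ)/def2-SVP in the gas phase on path 2, -83.2 kcal/mol, and that on path 1, -83.5 kcal/mol, are about the same. The calculation also holds a second pair of barriers for the two paths: the barrier in electronic energy above the separated molecules at B3LYP-D3(BJ)/def2-SVP in the gas phase on path 2, 1.9 kcal/mol, and that on path 1, 2.0 kcal/mol, are about the same.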